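What did the forecaster have to go on? Only the drawn molecules, `C#[C:9][C:8](C)=O` and `N=[C:2]=[O:7]` on one side and `[H]/N=[C:2](/[O:7][C:8](C)=O)[C:9]#C` on the other, the bonds that change, and the question put. No length, no bond order and no energy of the calculation was available to it.

What do the drawings themselves say? In the reactants C8 carries a methyl group, a carbonyl oxygen and the alkynyl carbon C9. In the product C8 is bonded to O7, and C9 is bonded to C2. Two bonds form, C9-C2 and C8-O7, and one bond, C8-C9, breaks. The four reacting atoms make up a ring of four atoms at the transition state.

How high did the forecaster think the barrier would be? The forecaster reasoned that parting C8 from C9 would be costly because no nucleophile would be attached to C8 beforehand. It reasoned that O7 would give only weak help as a donor. It expected poor orbital alignment in a four-centre arrangement, and it expected that both linear partners would have to bend to meet. The forecaster thought that the carbonyl group on C8 and the electron-poor C2 would ease matters somewhat, but it expected the cost to remain.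

Where did it place the transition state? The forecaster reasoned that the exchange of bonds should leave the product somewhat below the reactants. It concluded that the transition state should therefore sit near the middle. The forecaster pictured C8-C9 as clearly stretched there and expected C8-O7 to be still somewhat long.

The saddle point and the energies are the RGD1 data set's: electronic energies at B3LYP-D3/TZVP in the gas phase, each side as the set optimised it, each molecule on its own. The set assigned the saddle point to this reaction with a trained classifier and reports no path followed from it at a DFT level. Bond orders (Wiberg, IAO basis) and IAO charges are ours, at B3LYP-D3(BJ)/def2-SVP on the set's geometries.

What does the ring look like at the saddle point? For the bond that breaks, the optimised structure has a C8-C9 distance of 1.82 Å at the transition state. The forecast of 2.05 Å for C8-C9 is 0.23 Å longer than the calculated value.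

And the new bond to oxygen? The same geometry shows a C8-O7 distance of 1.98 Å. On this distance, the forecast of 1.85 Å for C8-O7 is 0.13 Å shorter than the calculated value and counts as a hit. The third side of the ring is a C9-C2 distance of 1.71 Å.

How far has each bond come? In bond order, C9-C2 has made 59% of its change in bond order, and C8-O7 has made 27% of its change in bond order. For the bond between the acetyl carbon and the alkynyl carbon, C8-C9 has made 53% of its change in bond order. The two forming bonds can be set side by side: at the transition state, C9-C2 is further along than C8-O7. The overall figure is this: on average the three forming and breaking bonds stand at 47% of their change in bond order at the transition state. As to the position of the saddle point, the blind forecast that the transition state would be central holds: the transition state is central.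

How do the two sides compare in energy? The calculation gives a reaction energy that comes to -0.7 kcal/mol. The way back has a 57.5 kcal/mol reverse barrier above the product.

How high is the climb in the forward direction? The computed saddle point has a barrier above the separate reactants that comes to 56.9 kcal/mol. Here the blind forecast of 45.0 kcal/mol for the barrier lies 11.9 kcal/mol under the calculated value.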